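Student: how do I tell what happens in this fragmentation, and how high the hill is?

Here is the problem in full. Take the step `[H]/N=[C:7](/[O:4][CH2:6]C)[N:8](C)O>>C[N:8](O)[CH2:6]C.N=[C:7]=[O:4]`. Give the barrier and the three distances C6-N8, C6-O4 and N8-C7 at the transition state, in the following convention. Bond orders (Wiberg, IAO basis) and IAO charges are ours, at B3LYP-D3(BJ)/def2-SVP on the geometries of the RGD1 data set. The saddle point and the energies are that set's own: electronic energies at B3LYP-D3/TZVP in the gas phase, each side as the set optimised it, each molecule on its own. The set assigned the saddle point to this reaction with a trained classifier, and it reports no path followed from it at a DFT level.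

Begin with the drawn structures. In the reactant `[H]/N=[C:7](/[O:4][CH2:6]C)[N:8](C)O`, carbon C7 carries three heteroatoms: an imine nitrogen, the ethoxy oxygen O4 and the nitrogen N8, which holds a methyl and a hydroxyl group. The methylene carbon C6 of the ethyl group is bonded to O4. On the product side stand `C[N:8](O)[CH2:6]C` and `N=[C:7]=[O:4]`. In the amine product C6 is bonded to N8, so C6-N8 forms. C6-O4 breaks, and N8-C7 breaks as well. C7-O4 is drawn single in the reactant and double in the product; it rises to a double bond.

What kind of transition state does this ask for? The atoms C6, O4, C7 and N8 are the ones that change partners, and at the saddle point they form a ring of four atoms, in which the ethyl carbon sits between the oxygen and the nitrogen.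

How are the three distances in that ring? The optimised saddle point has lengths of 2.23 Å for C6-N8 and 2.17 Å for C6-O4 and 1.51 Å for N8-C7 at the transition state.

Which of the two bonds at C6 has come further? In shares of the change, C6-O4 has made 62% of its change in bond order, and C6-N8 has made 34% of its change in bond order. What of the bond that holds the two fragments to each other? There N8-C7 has made 24% of its change in bond order, and the bond order of C6-O4 at the transition state, 0.35, is smaller than that of N8-C7, 0.84. Where does the whole picture stand? On that, the saddle point is early.

How high is the hill? The calculation finds a barrier of 56.7 kcal/mol above the reactant. What does the step return? It has a reaction energy that comes to -7.7 kcal/mol. For the way back there is a 64.4 kcal/mol reverse barrier above the separate products.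

Answer: a barrier of 56.7 kcal/mol above the reactant at B3LYP-D3/TZVP; C6-N8 at 2.23 Å and C6-O4 at 2.17 Å and N8-C7 at 1.51 Å at the transition state.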